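Look at the bonds with me. In `C[C:5]1=[N:8][O:2][NH:3][CH:4]1N` two ring bonds have to go: C4-C5 breaks and O2-N8 breaks. No new bond is made between the labelled atoms. What does that leave you with? The five-membered ring of the drawn reactant falls into two molecules, `[NH2+]=[CH:4][NH:3][O-:2]` and `C[C:5]#[N:8]`. Follow the labels and you see where each atom ends up. C4, N3 and O2 stay in one chain, with the amino nitrogen still on C4 and its bond to C4 rising from single to double; that fragment is drawn with a positive formal charge on this nitrogen and a negative one on O2. C5 and N8 leave as a pair, with the methyl group still on C5, and C5-N8 rises to a triple bond as drawn.

Now, what do you need to know about such a step? How high is the saddle point above the reactant, and how does that number depend on the level at which you ask for it? Before any energy, fix the convention: the level is B3LYP-D3(BJ)/def2-SVP in the gas phase and the energies are given in electronic energy, unless something else is named; a barrier is counted from the minimum at the reactant end of the path. The saddle point and the minima on both sides of it were optimised there, and every other level is a single point on those structures.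

Take the barriers one level after another: keeping the structures of the saddle point and of the minima on both sides as B3LYP-D3(BJ)/def2-SVP gave them, the barrier in electronic energy above the minimum at the reactant end of the path in the gas phase is 21.6 kcal/mol at B3LYP-D3(BJ)/def2-SVP, 21.9 kcal/mol at B3LYP/def2-SVP and 29.6 kcal/mol at ωB97M-V/def2-TZVP.

And where does the path end? The geometry's own level gives a reaction energy of -18.7 kcal/mol in electronic energy between the minima at the two ends of the path at B3LYP-D3(BJ)/def2-SVP in the gas phase. With the dispersion term left out you get a reaction energy of -20.9 kcal/mol in electronic energy between the minima at the two ends of the path at B3LYP/def2-SVP//B3LYP-D3(BJ)/def2-SVP in the gas phase. The third level yields a reaction energy of -17.0 kcal/mol in electronic energy between the minima at the two ends of the path at ωB97M-V/def2-TZVP//B3LYP-D3(BJ)/def2-SVP in the gas phase.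

Now the shifts of the barrier. What does the dispersion term do here? In the calculation, at B3LYP-D3(BJ)/def2-SVP, in electronic energy, the D3(BJ) dispersion term moves the barrier, counted from the minimum at the reactant end of the path, by 0.3 kcal/mol, which counts as about the same. And the change of level? Here going from B3LYP-D3(BJ)/def2-SVP to ωB97M-V/def2-TZVP//B3LYP-D3(BJ)/def2-SVP, in electronic energy in the gas phase, raises the barrier, counted from the minimum at the reactant end of the path, by 8.0 kcal/mol.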